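`N[C:8](=[CH2:6])/[CH:5]=[O+:9]\[O-:2]`

On seeing the structures, the forecaster reasoned that the step should be an internal cycloaddition. The carbonyl oxide unit of C5, O9 and O2 would serve as the three-atom component. The carbon-carbon double bond next to it would serve as the two-atom component.

The drawn structures set the task. The reactant is `N[C:8](=[CH2:6])/[CH:5]=[O+:9]\[O-:2]`, an open chain in which C8 carries the amino group, a double bond to the methylene carbon C6 and a single bond to C5. C5 is doubly bonded to the formally positive O9, and O9 carries the formally negative O2. The product is `N[C:8]12[O:2][O:9][CH:5]1[CH2:6]2`. Two bonds form in this step. C8-O2 forms, and C6-C5 forms. C5 is joined to C8 from the start, so the product holds a four-membered ring of C8, O2, O9 and C5 and a three-membered ring of C8, C5 and C6, fused along the bond between C8 and C5. C6-C8 drops to a single bond, and C5-O9 drops to a single bond as well.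

The forecaster reasoned that C6 would have to bend back toward C5 while C8 accepts O2. It expected this distortion to be costly. It also expected the conjugation between the amino-substituted double bond and the carbonyl oxide to be lost, and it thought that closing two small rings at once would add to the cost. The barrier should therefore lie above that of a simple closure of a carbonyl oxide to a three-membered ring. From the same reasoning the forecaster expected a late transition state, in which C8 and C5 would already be pyramidal and the new rings would be close to complete. For the carbon-carbon contact the forecaster argued that tethered atoms could not approach from a distance, so that this contact should be more compact than in a reaction between two separate molecules. The carbon-oxygen contact was expected to be the shorter of the two, since the forecaster pictured the terminal oxygen as nucleophilic and thought that C8 would become electrophilic during ring closure.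

The geometry comes next. In the calculation the path has a single stage, and the reacting atoms form a ring of five atoms at the transition state. The optimised saddle point has C8-O2 measuring 2.04 Å at the transition state, against C8-O2 measuring 1.46 Å at the product end of the path. On this carbon-oxygen distance, the blind forecast of 1.95 Å for C8-O2 at the transition state is 0.09 Å shorter than the calculated value and counts as a hit. The carbon-carbon contact appears as C6-C5 measuring 1.92 Å, and the same bond is found as C6-C5 measuring 1.51 Å at the product end of the path. The blind forecast of 2.05 Å for C6-C5 at the transition state is 0.13 Å longer than the calculated value and counts as a hit. The guess that the carbon-oxygen contact would be the shorter of the two does not hold, however: at the transition state it is the longer.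

How far has the bonding changed at this point? A convention is needed for the answer: charges are IAO charges and bond orders are Wiberg bond orders in the IAO basis, at B3LYP-D3(BJ)/def2-SVP. By bond order, C8-O2 has made 38% of its change in bond order at the transition state, and C6-C5 has made 54% of its change in bond order. The two other changing bonds stand as C6-C8 with a bond order of 1.23 and C5-O9 with a bond order of 1.25. For the pair of new bonds, on average the two forming bonds stand at 46% of their change in bond order. As to the place of the saddle point on the path, the blind forecast that the transition state would be late does not hold: the transition state is central.

The energies remain, and they follow one convention: unless something else is named, an energy here is an electronic energy at ωB97M-V/def2-TZVP on geometries from B3LYP-D3(BJ)/def2-SVP in the gas phase, and a barrier is counted from the minimum at the reactant end of the path. Between the open chain and the bicyclic peroxide the calculation finds a reaction energy of -4.4 kcal/mol in electronic energy between the minima at the two ends of the path at ωB97M-V/def2-TZVP//B3LYP-D3(BJ)/def2-SVP in the gas phase. The climb to the saddle point is a barrier in electronic energy above the minimum at the reactant end of the path at ωB97M-V/def2-TZVP//B3LYP-D3(BJ)/def2-SVP in the gas phase that comes to 37.6 kcal/mol. Regarding this height, the blind forecast of 33.0 kcal/mol for the barrier in electronic energy above the minimum at the reactant end of the path at ωB97M-V/def2-TZVP//B3LYP-D3(BJ)/def2-SVP in the gas phase lies 4.6 kcal/mol under the calculated value.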